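Of the two new carbon-carbon bonds in this ring, which one gets going first? Let us put the reaction on the board: `O=[C:5]=[C:8](F)F.CCOC(=O)[C:1]#[CH:7]>>CCOC(=O)[C:1]1=[CH:7][C:5](=O)[C:8]1(F)F`. As drawn, from left to right, this step is a [2+2] cycloaddition of a ketene with an alkyne to a cyclobutenone. Partner A is `O=[C:5]=[C:8](F)F`, which bears C5 and C8, and partner B is `[CH:7]#[C:1]C(=O)OCC`, which bears C1 and C7.

We start by reading the drawing. In partner A, C5 carries a double bond to oxygen and a double bond to C8, and C8 carries two fluorine atoms. In partner B, C1 and C7 share a triple bond; C1 carries the ethyl ester group and C7 carries a hydrogen. The product is drawn with a four-membered ring. To get there, C8-C1 forms and C5-C7 forms. C8-C5 drops to a single bond, and C7-C1 drops to a double bond.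

Two bonds form, then, and the drawing gives them equal standing. Does the carbon bearing the oxygen, C5, bond to C7 while C8 and C1 stay apart? Do the two bonds grow in step? Is there a stop on the way? And which partner gives electrons to the other?

We need our yardsticks on the board: charges are IAO charges and bond orders are Wiberg bond orders in the IAO basis, at B3LYP-D3(BJ)/def2-SVP.

What does the transition state look like? The optimised structure has 2.77 Å for C8-C1 and 2.01 Å for C5-C7 at the transition state. Its forming bonds carry C5-C7 with a bond order of 0.32 and C8-C1 with a bond order of 0.08. The two multiple bonds of the partners stand at C8-C5 with a bond order of 1.44 and C7-C1 with a bond order of 2.50. How far has each new bond come? C5-C7 has made 31% of its change in bond order, while C8-C1 has made 9% of its change in bond order. That settles our opening question: along the path C5-C7 changes before C8-C1. Is there an intermediate along the way? The path runs in two stages through a single transition state, with no minimum between them.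

Where does this point lie between the two ends? The two forming bonds have made 20% of their change in bond order on average at the transition state, and this is an early transition state.

Now the electrons. Do the frontier orbitals pick a direction for us? The gap from the HOMO of partner A to the LUMO of partner B at B3LYP-D3(BJ)/def2-SVP, 5.2 eV, and the gap from the HOMO of partner B to the LUMO of partner A at B3LYP-D3(BJ)/def2-SVP, 5.0 eV, are about the same. Which way does the charge go in the calculation? Partner B has given up 0.11 e of charge at the transition state.

The energy comes next, and here is our convention: unless the sentence names something else, read every energy as electronic energy at ωB97M-V/def2-TZVP on geometries from B3LYP-D3(BJ)/def2-SVP in the gas phase and every barrier as measured from the complex of the two partners. How high is the climb? The computed climb comes out as a barrier of 14.7 kcal/mol in electronic energy above the complex of the two partners at ωB97M-V/def2-TZVP//B3LYP-D3(BJ)/def2-SVP in the gas phase.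

Where does the step end? The ring stands closed, with C5-C7 at 1.50 Å at the product end of the path and C8-C1 at 1.52 Å. In the calculation, the path ends with a -70.1 kcal/mol reaction energy in electronic energy between the minima at the two ends of the path at ωB97M-V/def2-TZVP//B3LYP-D3(BJ)/def2-SVP in the gas phase.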